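`O=[C:4]=[N:1][C@H:2](O)[CH:6]=O`

Which of C2-C4, C6-N1, C2-C6 and N1-C4 have to be made, and which broken, in `O=[C:4]=[N:1][C@H:2](O)[CH:6]=O>>O=[C:4]1[N:1]([CH:6]=O)[C@H:2]1O`? The bonds that change in this step: a carbon-carbon bond forms, a carbon-nitrogen bond forms, a carbon-carbon bond breaks and a carbon-nitrogen double bond becomes a single bond; the members of its class, steps that start from one molecule, drawn from a public data set and recomputed here, share this pattern. For the class it counts which bonds change and which of them share an atom, nothing else in the molecule; no member has more than 10 non-hydrogen atoms.

What is the reactant? It is an isocyanate and an aldehyde in one open-chain molecule. C4 stands between its oxygen and N1, with a double bond to each. N1 is also bonded to C2, a stereocentre that carries a hydroxyl group, a hydrogen and the formyl carbon C6. C6 has its own doubly bonded oxygen and its own hydrogen.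

Which changes lead from this chain to the product? C2-C6 breaks, and the formyl group leaves C2. C6-N1 forms and places that group on the nitrogen. C2-C4 forms as a new bond between two carbons that the nitrogen alone linked in the reactant. N1-C4 drops to a single bond. At the saddle point the reacting atoms form a ring of four atoms.

What is new in the product? It contains a three-membered ring of N1, C2 and C4, with C4 as a ring carbonyl carbon. N1 now bears the formyl group, and C2 bears the hydroxyl group and a hydrogen.

On geometries from B3LYP-D3(BJ)/def2-SVP throughout: electronic energies in the gas phase, with barriers from the minimum at the reactant end of the path.

+0.8 kcal/mol: by so much this step's barrier moves from M06-2X/def2-TZVP, 78.0 kcal/mol, to ωB97M-V/def2-TZVP, 78.8 kcal/mol. The 101 steps of its class computed alike show +0.7 kcal/mol in the median for that change, eight of ten between -1.2 kcal/mol and +2.2 kcal/mol: this step lies inside that span. A median move of +0.7 kcal/mol is less than the scatter around it: the allowance counts for more than the median; the barrier at ωB97M-V/def2-TZVP of a next step computed alike is estimated by its barrier at M06-2X/def2-TZVP with the class's median added, give or take 1.9 kcal/mol: the sum lay that near in eight of ten or more of the steps counted. With nothing added this step's barrier at M06-2X/def2-TZVP lies 0.8 kcal/mol from the one at ωB97M-V/def2-TZVP; the class's median brings it to 78.7 kcal/mol, which is 0.1 kcal/mol off: within the allowance. This step belongs to the 101 steps counted.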